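A: Begin with what the forecaster could see. It had the two drawn structures, `[CH3:7][c:6]1[cH:2]o[cH:1][n:5]1` and `C=C1[CH-][O+]=CN1`, the list of bonds that change, and the level and medium. It had no number from the calculation.

B: And what do the drawings show by themselves?

A: A hydrogen leaves the methyl carbon C7 and lands on the ring nitrogen N5. C7-H7 breaks and N5-H7 forms. C7 is bonded to C6 and C6 to N5, so the reacting atoms C7, H7, N5 and C6 close a ring of four. The product is drawn with a negative formal charge on C2 and a positive one on the ring oxygen.

B: How did the forecaster get from there to a barrier?

A: The forecaster reasoned that the charge-separated product has given up the ring's delocalization. It therefore expected a product of high energy and a strongly uphill step. The forecaster argued that a hydrogen crossing a four-membered ring would find poor overlap with the nitrogen lone pair. It expected a barrier well above that of an ordinary proton transfer.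

B: And the position of the saddle point?

A: An uphill step should push the transition state toward the product side, the forecaster thought. It expected a late one, with the bond from carbon to hydrogen stretched and the bond from nitrogen to hydrogen largely made.

B: Then the geometry. Where does H7 start and end?

A: The calculation gives C7-H7 at 1.10 Å at the reactant end of the path, and N5-H7 at 1.01 Å at the product end of the path. The saddle point shows lengths of 1.18 Å for N5-H7 and 1.79 Å for C7-H7 at the transition state.

B: Is it a true saddle point for this motion?

A: It has a single imaginary frequency of 1521i cm-1. Within that mode, C7-H7 makes up 65% of the stretching of the two forming and breaking bonds in the imaginary mode.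

B: Lengths alone leave the bonding open. What do the bond orders say?

A: A convention is needed here: charges are IAO charges and bond orders are Wiberg bond orders in the IAO basis, at B3LYP-D3(BJ)/def2-SVP. The calculation finds N5-H7 with a bond order of 0.57 at the transition state and C7-H7 with a bond order of 0.29. As a measure of progress, on average the two forming and breaking bonds stand at 67% of their change in bond order.

B: Does the path show any separation of the two events?

A: As the calculation has it, along the path C7-H7 and N5-H7 change together, and along the path the bonds change in one stage.

B: What about charge on the methyl carbon?

A: The calculation puts a charge of -0.39 e on C7 at the reactant end of the path. At the saddle point it puts a charge of -0.64 e on C7 at the transition state and a charge of 0.27 e on H7.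

B: Now the energies. On what footing?

A: For the convention, what follows is electronic energy at ωB97M-V/def2-TZVP on geometries from B3LYP-D3(BJ)/def2-SVP in the gas phase wherever nothing else is named, with each barrier counted from the minimum at the reactant end of the path. The calculation gives a reaction energy of 60.0 kcal/mol in electronic energy between the minima at the two ends of the path at ωB97M-V/def2-TZVP//B3LYP-D3(BJ)/def2-SVP in the gas phase.

B: And the height of the saddle point, across the functionals?

A: According to the calculation, the same saddle point gives a barrier in electronic energy above the minimum at the reactant end of the path in the gas phase of 85.9 kcal/mol at B3LYP-D3(BJ)/def2-SVP, 88.6 kcal/mol at M06-2X/def2-TZVP and 88.0 kcal/mol at ωB97M-V/def2-TZVP.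

B: Then go through the guesses one at a time. The barrier?

A: On the height, the blind forecast of 78.0 kcal/mol for the barrier in electronic energy above the minimum at the reactant end of the path at ωB97M-V/def2-TZVP//B3LYP-D3(BJ)/def2-SVP in the gas phase came out 10.0 kcal/mol too low.

B: The position along the path?

A: On that point, the blind forecast that the transition state would be late holds: this is a late transition state.

B: The forming bond?

A: For the bond to nitrogen, the blind forecast of 1.32 Å for N5-H7 at the transition state came out 0.14 Å too long, which counts as a hit.

B: And the breaking one?

A: For the bond to carbon, the forecast of 1.42 Å for C7-H7 came out 0.37 Å too short.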